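`CC(=O)O[C:9]1=[CH:7][C@@H:3](C)[N:2]=[N:4][CH2:8]1>>CC(=O)O[C:9](/[CH:7]=[CH:3]\C)=[CH2:8].[N:2]#[N:4]`

`COC(OC)[C:9]1=[CH:7][C@@H:3](C)[N:2]=[N:4][CH2:8]1>>COC(OC)[C:9](/[CH:7]=[CH:3]\C)=[CH2:8].[N:2]#[N:4]`

The two reactions shown share their class: either one, taken from left to right as drawn, is a retro-Diels-Alder loss of dinitrogen from a 3,6-dihydropyridazine to a diene.

Both reactions start from one six-membered ring with two adjacent nitrogen atoms linked by a double bond, and both end in two molecules: an open-chain diene and dinitrogen. The bond changes are the same in the acetoxy member and the dimethoxymethyl member. C3-N2 and C8-N4 break, so the ring opens and N2 and N4 end up as dinitrogen. C3-C7 rises to a double bond, C9-C8 rises to a double bond, C7-C9 drops to a single bond, and N4-N2 rises to a triple bond. The one group changed sits on C9: an acetoxy group, bound through oxygen, in the acetoxy member, and a dimethoxymethyl group, bound through carbon, in the dimethoxymethyl member. On the left-hand side C9 is a ring carbon, an end of both C7-C9 and C9-C8; the group stands next to C8, an end of the breaking C8-N4 bond, and two bonds from C3, an end of the breaking C3-N2 bond. On the right-hand side the group stands on C9 as an inner carbon of the diene, next to the methylene end C8.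

At neither level is a structure relaxed again: reactants and products stand as optimised at B3LYP-D3(BJ)/def2-SVP; which member has the lower, that is the more negative, reaction energy is said only for differences above 1.0 kcal/mol; right-hand side less left-hand side, taken between the separate, relaxed molecules of the two sides: that is either member's reaction energy; neither the kind of energy nor the medium changes: each number is an electronic reaction energy in the gas phase.

At B3LYP-D3(BJ)/def2-SVP the reaction energy of the acetoxy member is -29.8 kcal/mol and that of the dimethoxymethyl member -28.3 kcal/mol; the difference comes to 1.5 kcal/mol, and the lower value belongs to the acetoxy member.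

For the reaction energy at ωB97M-V/def2-TZVP the calculation returns -32.3 kcal/mol for the acetoxy member and -33.1 kcal/mol for the dimethoxymethyl member: a difference of 0.8 kcal/mol, too close to call.

The dimethoxymethyl member's reaction energy less the acetoxy member's equals the energy of an exchange on paper, in which the dimethoxymethyl member's reaction runs forwards and the acetoxy member's backwards.

Between B3LYP-D3(BJ)/def2-SVP and ωB97M-V/def2-TZVP the shifts in reaction energy are -2.5 kcal/mol for the acetoxy member, -4.8 kcal/mol for the dimethoxymethyl member; the difference was +1.5 kcal/mol and becomes -0.8 kcal/mol: a change of 2.3 kcal/mol.

In this class, where 315 pairs of 253 reactions are counted, signs aside, the median is 4.5 kcal/mol for a reaction energy's shift and 0.5 kcal/mol for a difference's change, and 1.2 kcal/mol bounds the change in eight pairs out of ten; of 240 pairs with a lower member at B3LYP-D3(BJ)/def2-SVP, that member is still the lower at ωB97M-V/def2-TZVP in 201, the other one in none, and the call is too close in 39; that count includes this pair.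

If a further pair from the class is to be judged, take the difference as it stands at B3LYP-D3(BJ)/def2-SVP and use that value at ωB97M-V/def2-TZVP: eight pairs out of ten stay within 1.2 kcal/mol; the lower member stays the lower in 201 of 240 pairs that can be ranked; for a single reaction energy the median shift is 4.5 kcal/mol, two times the difference's 0.5 kcal/mol or more; whether either level is right in itself, these counts do not say.

Held against that rule, this pair's difference changes by 2.3 kcal/mol, outside the rule's 1.2 kcal/mol; and a ranking is possible at B3LYP-D3(BJ)/def2-SVP (the acetoxy member lower) but not at ωB97M-V/def2-TZVP.

How often such an estimate holds was counted on some computed cases of the class; for further cases it may hold less often.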